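Start with what sits on the reacting atoms as drawn. The diene `F[C:2]([CH:8]=[CH2:9])=[CH2:4]` carries fluorine on C2, and C2 is joined to C4 on one side and to C8 on the other, with C9 bonded to C8 as the other end of the diene. Its partner in the 4-pyridyl member is the aldehyde `c1cc(C[CH:7]=[O:3])ccn1`, where C7 and O3 make up the carbonyl and a methylene joins C7 to the pyridine ring. The dimethylcarbamoyl member keeps the diene, the aldehyde and the methylene, and swaps the ring for an amide group, giving `CN(C)C(=O)C[CH:7]=[O:3]`. The varied group stands on no atom that gains a bond: the methylene lies between it and C7.

The reaction of the 4-pyridyl member is drawn as `F[C:2]([CH:8]=[CH2:9])=[CH2:4].c1cc(C[CH:7]=[O:3])ccn1>>F[C:2]1=[CH:8][CH2:9][C@@H:7](Cc2ccncc2)[O:3][CH2:4]1`. Two bonds form, C9-C7 and C4-O3. C7-O3 drops to a single bond, C2-C4 drops to a single bond, C9-C8 drops to a single bond and C8-C2 rises to a double bond. The new ring has six atoms, C2, C8, C9, C7, O3 and C4, with the fluorine still on C2, as in `FC1=CC[C@@H](Cc2ccncc2)OC1` and `CN(C)C(=O)C[C@@H]1CC=C(F)CO1`.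

From the structures one would expect the barrier to hang mainly on how strongly the group beyond the methylene pulls electron density out of the aldehyde carbonyl. The forecaster reasoned that the amide carbonyl would pull through the methylene and make the aldehyde a better acceptor toward the diene. The pyridine ring was thought to reach the carbonyl only weakly through the methylene, so the aldehyde would be less activated. The forecaster concluded that the dimethylcarbamoyl member would have the lower barrier, and it guessed a size for the gap.

Energies are given in electronic energy at ωB97M-V/def2-TZVP//B3LYP-D3(BJ)/def2-SVP in the gas phase and a barrier is counted from the separated molecules, unless something else is named. On the pair of barriers, the blind forecast that the dimethylcarbamoyl member would have the lower barrier holds: the barrier in electronic energy above the separated molecules at ωB97M-V/def2-TZVP//B3LYP-D3(BJ)/def2-SVP in the gas phase for the dimethylcarbamoyl member, 25.9 kcal/mol, is lower than that for the 4-pyridyl member, 27.3 kcal/mol. The blind forecast of 1.5 kcal/mol for the gap by which the dimethylcarbamoyl member would lie below the other, both barriers taken in electronic energy above the separated molecules at ωB97M-V/def2-TZVP//B3LYP-D3(BJ)/def2-SVP in the gas phase, came out 0.1 kcal/mol too large, which counts as a hit. The barrier in electronic energy above the separated molecules at ωB97M-V/def2-TZVP//B3LYP-D3(BJ)/def2-SVP in the gas phase of the 4-pyridyl member lies 1.4 kcal/mol above that of the dimethylcarbamoyl member.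

Now to the transition states. For each member the calculation has the reacting atoms in a ring of six atoms, endo. The varied group hangs on the methylene attached to C7. The bond to ask about next is C9-C7, then C4-O3 at the oxygen. Bond orders are Wiberg bond orders in the IAO basis, at B3LYP-D3(BJ)/def2-SVP. For these two forming bonds, the two members are about the same in the C9-C7 distance, the C4-O3 distance, the share of its change in bond order that C9-C7 has made and the share of its change in bond order that C4-O3 has made, all at the transition state. Along the path, the transition state is central in both members.

Where the step ends, in the two ring products, the reaction energy in electronic energy between the separate, relaxed molecules of the two sides at ωB97M-V/def2-TZVP//B3LYP-D3(BJ)/def2-SVP in the gas phase for the dimethylcarbamoyl member, -26.8 kcal/mol, and that for the 4-pyridyl member, -27.5 kcal/mol, are about the same. Each member also has a second barrier figure, from the calculation that supplied the geometries: the barrier in electronic energy above the separated molecules at B3LYP-D3(BJ)/def2-SVP in the gas phase for the 4-pyridyl member, 21.6 kcal/mol, is higher than that for the dimethylcarbamoyl member, 18.2 kcal/mol.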